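Start with the bonds to be made and broken, and read them off `FC(F)(F)[C:1]#[N+:9][O-:3].CCS(=O)(=O)[C:6]#[N:5]>>CCS(=O)(=O)[c:6]1[o:3][n:9][c:1](C(F)(F)F)[n:5]1`. As drawn, from left to right, this step is a 1,3-dipolar cycloaddition of a nitrile oxide to a nitrile. Two bonds form: C1-N5 and O3-C6. And which bonds break? None breaks outright. N9-O3, C1-N9 and N5-C6 each join the same pair of atoms on both sides of the arrow.

What are you looking at on the left? Take the nitrile oxide `[O-:3][N+:9]#[C:1]C(F)(F)F`. It has a chain of three atoms: C1 is joined to N9 by a triple bond, and N9 is joined to O3 by a single bond. N9 carries the formal positive charge and O3 the formal negative charge. The trifluoromethyl group sits on C1, and O3 bears nothing further.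

Now the nitrile `CCS(=O)(=O)[C:6]#[N:5]`. Its triple bond joins C6 to N5. C6 bears the ethylsulfonyl group, attached through sulfur, and that sulfur also carries two oxygens and the ethyl group. N5 is the bare end of the molecule.

How do the two molecules meet? C1 and O3 are the ends of the chain, C6 and N5 are the ends of the triple bond, and C1 pairs with N5 while O3 pairs with C6. At the saddle point the reacting atoms form a ring of five atoms.

What is new on the right? The two new bonds close a ring of five atoms, free of formal charge as drawn. C1-N9 and N5-C6, triple bonds on the left, are now ring bonds, and N9-O3 is a single bond on both sides. C1 bears the trifluoromethyl group in the ring, and C6 bears the ethylsulfonyl group.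

Gas phase, electronic energies, barriers from the separated molecules; the geometries come from B3LYP-D3(BJ)/def2-SVP. From B3LYP/def2-SVP to B3LYP-D3(BJ)/def2-SVP this step's barrier goes from 12.5 kcal/mol to 7.2 kcal/mol: by -5.3 kcal/mol. The class's own record, 32 steps computed alike: a median move of -5.1 kcal/mol, eight of ten from -5.7 kcal/mol to -4.3 kcal/mol: this step lies inside that span. Add the class's median to a barrier at B3LYP/def2-SVP: in eight of ten or more of these steps the sum lay within 0.8 kcal/mol of the barrier at B3LYP-D3(BJ)/def2-SVP; on a next step of the class allow for as much. For this step too the sum came within the allowance: 7.4 kcal/mol, 0.2 kcal/mol from its barrier at B3LYP-D3(BJ)/def2-SVP; without the median added the miss is 5.3 kcal/mol; this step is itself among the 32 steps counted.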